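At the reactant end of the path, before any bond has started to change, the molecule is `c1cc([N+:6]([CH-:8][CH:9]=[CH2:3])=[CH2:5])ccn1`. At the other end stands `c1cc([N:6]2[CH:8]=[CH:9][CH2:3][CH2:5]2)ccn1`. As drawn, from left to right, this step is a 1,5-electrocyclisation of a C-vinyl azomethine ylide.

What does the reactant hold at its reacting atoms? An open chain of five atoms runs C5, N6, C8, C9, C3. C5 is joined to N6 by a double bond, and N6 to C8 by a single bond. C8 is joined to C9 by a single bond, and C9 to C3 by a double bond. N6 carries the positive formal charge and C8 the negative one.

Which atoms meet? The two ends of the chain are C5 and C3, each a methylene end with two hydrogens. A bond between them closes the chain on itself. C5-C3 is the one bond that forms. The product holds a five-membered ring. Going round it from the nitrogen, its atoms are N6, C8, C9, C3 and C5.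

What becomes of the bonds already there? C8-C9 rises to a double bond. N6-C5 drops to a single bond. C9-C3 drops to a single bond. No bond breaks in this step, and the atoms of the chain stay joined in the same sequence. The product is drawn with no formal charge at N6 or C8, and N6 now has three single bonds.

Does any atom enter or leave? None does: reactant and product are isomers. Each atom of the chain keeps the hydrogens it has, one on C8, one on C9, two on C3 and two on C5.

What else stands on or next to the reacting atoms? N6 bears a six-membered pyridine ring, joined through the ring carbon opposite the ring nitrogen. That ring stands on N6 at both ends of the path and is drawn the same at both. The vinyl group of the class name is the pair C9 and C3, attached to C8. C5, C8, C9 and C3 bear hydrogens and chain atoms alone.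

Energies are electronic, at B3LYP-D3(BJ)/def2-SVP in the gas phase, counted from the minimum at the reactant end of the path; how far a bond has come means the share made of its change in Wiberg bond order between the path's two ends. This step's barrier is 8.1 kcal/mol and its reaction energy -46.7 kcal/mol. The saddle point in numbers: C5-C3 2.51 Å (bond order 0.43).

There the forming bond has come 30% of its way; in its class, 95 steps computed alike, the median is 31% and eight of ten lie between 30% and 33%: this step lies at the lower edge of that span, within a point of its end. These steps split at their median reaction energy, -40.9 kcal/mol: the more downhill half has its saddle points at a median of 31%, the other half at 32%: within a point of each other: in this class the two halves do not part; this step is of the more downhill half. Beside two other classes computed alike, from the most downhill on, each with its median reaction energy and the median of how far the bonds have come at its saddle points: this step's class, 95 steps: -40.9 kcal/mol, 31%; a 1,3-dipolar cycloaddition of a nitrone to an imine, 62 steps: -12.4 kcal/mol, 44%; a retro-Diels-Alder loss of an alkyne from a 7-oxanorbornadiene to a furan, 198 steps: +11.1 kcal/mol, 60%. On a next step of this step's class allow for 2 points to either side of the class's median: eight of ten or more of its steps lie within that.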